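Nitrous oxide, `[N-:6]=[N+:3]=[O:7]`, is a chain of three atoms: O7 at one end, N3 in the centre and N6 at the other end. As drawn, N3 carries a formal positive charge and N6 a formal negative charge, while O7 carries none. The second molecule, `[CH:9]#[C:5]CN(C)C(C)=O`, is a terminal alkyne. Its triple bond joins C5 and C9. C9 holds one hydrogen and nothing else beyond the triple bond. C5 holds a methylene group, and this methylene leads to an amide nitrogen that bears a methyl group and an acetyl group. So the two alkyne carbons are differently substituted, and the two ends of the chain are different atoms. The reaction as drawn is `[N-:6]=[N+:3]=[O:7].CC(=O)N(C)C[C:5]#[CH:9]>>CC(=O)N(C)C[c:5]1[o:7][n:3][n:6][cH:9]1`. The step drawn here, read from left to right, is a 1,3-dipolar cycloaddition of nitrous oxide to an alkyne. O7 ends up on C5 and N6 ends up on C9, so the side chain sits next to the ring oxygen in the drawn product. Two bonds form, O7-C5 and N6-C9. The product `CC(=O)N(C)C[c:5]1[cH:9][n:6][n:3][o:7]1` holds a ring of five atoms. C5-C9, a triple bond on the left of the arrow, is a ring bond on the right; O7-N3 and N3-N6 are ring bonds as well. The methylene group and the amide stay as they are in the drawing. What the structures leave open is how much energy the change costs and where on the path the transition state stands.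

For the energies that come next, unless something else is named, barriers are counted from the complex of the two partners and given in electronic energy, in the gas phase, at B3LYP-D3(BJ)/def2-SVP. The bond orders are of Wiberg's kind, in the IAO basis. In the calculation, the path runs in one stage. For O7-C5 and N6-C9, the two bonds drawn as new, once 2% of the stretch of the path in which the bonds change lies behind, the electronic energy at B3LYP-D3(BJ)/def2-SVP in the gas phase has come to 16.0 kcal/mol above the complex of the two partners; O7-C5 measures 2.42 Å (bond order 0.06), N6-C9 measures 2.38 Å (0.08). Where does the transition state lie? The transition state lies at 33% of the stretch of the path in which the bonds change. How high is the climb to it? The climb comes out as a 25.9 kcal/mol barrier above the complex of the two partners, in electronic energy at B3LYP-D3(BJ)/def2-SVP in the gas phase, and as a 30.2 kcal/mol barrier above the complex of the two partners, in electronic energy at ωB97M-V/def2-TZVP//B3LYP-D3(BJ)/def2-SVP in the gas phase. What share of the change in bond order has the transition state reached? The two forming bonds have made 27% of their change in bond order at the transition state, on average: by that measure (under 40% early, over 60% late) it is early; where it lies on the way, in per cent of the stretch, is another measure. For the same two pairs, O7-C5 and N6-C9, once 33% of the stretch of the path in which the bonds change lies behind, the electronic energy at B3LYP-D3(BJ)/def2-SVP in the gas phase has come to 25.9 kcal/mol above the complex of the two partners; O7-C5 measures 2.15 Å (bond order 0.27), N6-C9 measures 2.01 Å (0.39). The path goes on beyond the point at 33% of that stretch: the energy there is still 68.2 kcal/mol above the minimum at the product end of the path. The step has a reaction energy that comes to -42.3 kcal/mol between the minima at the two ends of the path, in electronic energy at B3LYP-D3(BJ)/def2-SVP in the gas phase.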